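Groups first, reading off `C[C:9]1=[C:7](N)[C@H:3]([O:8]O)C1>>C[C@:9]1([O:8]O)C[CH:3]=[C:7]1N`: the hydroperoxy group sits on C3, the amino group on C7, the methyl group on C9. A class here gathers steps in which the same bonds change; in this step a carbon-oxygen bond forms, a carbon-oxygen bond breaks, a carbon-carbon single bond becomes a double bond and a carbon-carbon double bond becomes a single bond; its fellow members are steps that start from one molecule, from two public data sets, recomputed here. For the class it counts which bonds change and which of them share an atom, nothing else in the molecule; no member has more than 10 non-hydrogen atoms.

The reactant is a cyclobutene. Its four-membered ring runs through C9, C7, C3 and an unlabelled methylene carbon joined to C9, and its double bond lies between C7 and C9. C3 is the stereocentre as drawn: it carries one hydrogen beside the hydroperoxy group, with C7 on one side and the methylene carbon on the other. C7 and C9 carry no hydrogen. O8 is the oxygen attached to C3, and the outer oxygen of the group, with its hydrogen, has no label. C3 and C9 stand opposite each other across the ring, each bonded to C7.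

The hydroperoxy group changes carbon: C3-O8 breaks and C9-O8 forms. C7-C9 drops to a single bond and C3-C7 rises to a double bond. At the saddle point the reacting atoms C3, C7, C9 and O8 form a ring of four atoms. The product is a cyclobutene in which C9 is the stereocentre, bearing the methyl group and, through the new bond, the hydroperoxy group, while C3 bears one hydrogen as the partner of the amino-bearing C7 in the new double bond.

The two barriers told here count from the minimum at the reactant end of the path; in this class one molecule passes through the saddle point; all at B3LYP-D3(BJ)/def2-SVP, geometries and harmonic frequencies too, as an ideal gas at 298.15 K and 1 atm. To the electronic barrier are added the changes in zero-point energy and thermal enthalpy and the entropy term, which is minus the temperature times the change in entropy. For this step the calculation gives 56.6 kcal/mol in electronic energy and 55.5 kcal/mol in free energy: its correction is -1.1 kcal/mol. Over 284 counted steps of the class: a median correction of -2.2 kcal/mol, -3.3 kcal/mol to -0.7 kcal/mol for four in five; this step's correction lies inside that range. A margin of 1.5 kcal/mol around the electronic barrier less 2.2 kcal/mol took in at least four in five of these steps: keep it for a further step. Here: 54.4 kcal/mol with the median correction, 55.5 kcal/mol by the calculation: 1.1 kcal/mol apart, inside the margin.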